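The forecaster saw a four-membered lactone ring, `N#Cc1ccc([C@@H:7]2[CH2:8][C:3](=O)[O:2]2)cc1`, that must come apart into an alkene and carbon dioxide. Two ring bonds break in this step, C7-O2 and C8-C3, and what is left of the ring is shared out between `N#Cc1ccc([CH:7]=[CH2:8])cc1` and `O=[C:3]=[O:2]`. C7 carries the aryl ring with its cyano group, C8 is a plain methylene carbon, and C3 is the carbonyl carbon of the ester group.

How would the two breaking bonds share the work? The forecaster reasoned that a four-centre fragmentation of this kind should run in one go but unevenly, with one bond stretching further than the other. It reasoned that stretching C7-O2 would put positive character on the benzylic carbon, where the aryl ring could spread it out. The departing oxygen was expected to carry negative character as part of a carboxylate-like fragment. The forecaster thought the cyano group would weaken this help somewhat, yet it still expected C7-O2 to be the long bond at the saddle point. C8-C3 was expected to be stretched by a smaller amount.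

How high would the climb be? The forecaster argued that a strong carbon-oxygen bond would have to be broken with no outside help, and that opening the small ring would repay only part of the cost. It thought the aryl group should bring the barrier down and the cyano group should push it up again a little.

Where on the way from reactant to products would the saddle point lie? The forecaster judged that one bond would be far gone and the other not, and that the C8-C7 bond would be only partway to a double bond. From this it guessed a central transition state.

Now the optimised structures, beginning with the carbon-carbon bond of the ring. The lactone has a C8-C3 distance of 1.53 Å at the reactant end of the path, and the saddle point has a C8-C3 distance of 1.73 Å at the transition state. On this length, the forecast of 1.85 Å for C8-C3 was 0.12 Å too long, which counts as a hit.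

The carbon-oxygen bond at the benzylic carbon is the next to look at. The path starts with a C7-O2 distance of 1.46 Å at the reactant end of the path, and at its top the calculation finds a C7-O2 distance of 2.22 Å at the transition state. The forecast of 2.10 Å for C7-O2 was 0.12 Å too short, which counts as a hit.

What do the lengths mean in terms of bonding? A convention is needed here: bond orders are Wiberg bond orders in the IAO basis and charges are IAO charges, at B3LYP-D3(BJ)/def2-SVP. By that measure the bond order of C8-C3 at the transition state, 0.62, is larger than that of C7-O2, 0.17. Expressed as progress, C7-O2 has covered 81% of the way to its product bond order at the transition state, while C8-C3 has covered 35% of the way to its product bond order. The other two ring bonds show a C8-C7 bond order of 1.22 and an O2-C3 bond order of 1.49.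

Which motion carries the molecule over the top? The saddle point has a single imaginary frequency of 784i cm-1, and of the stretching of the two breaking bonds in the imaginary mode, C8-C3 makes up 74%.

Does the ring open in separate episodes? According to the computed path, the path has a single stage. The unevenness of the two bonds is expressed by a synchronicity of 0.60 at the transition state.

The position of the saddle point can now be settled. In the calculation, the two breaking bonds have made 58% of their change in bond order on average at the transition state. As to where that places it, the blind forecast that the transition state would be central holds: the transition state is central.

That leaves the energy, and with it a word on how energies are counted: unless something else is named, an energy here is an electronic energy at ωB97M-V/def2-TZVP on geometries from B3LYP-D3(BJ)/def2-SVP in the gas phase, and a barrier is counted from the reactant at its lowest located minimum. The fragmentation comes out with a reaction energy in electronic energy between the separate, relaxed molecules of the two sides at ωB97M-V/def2-TZVP//B3LYP-D3(BJ)/def2-SVP in the gas phase that comes to -10.5 kcal/mol. The climb out of the lactone amounts to a barrier of 41.2 kcal/mol in electronic energy above the reactant at its lowest located minimum at ωB97M-V/def2-TZVP//B3LYP-D3(BJ)/def2-SVP in the gas phase. Against this number, the blind forecast of 36.0 kcal/mol for the barrier in electronic energy above the reactant at its lowest located minimum at ωB97M-V/def2-TZVP//B3LYP-D3(BJ)/def2-SVP in the gas phase was 5.2 kcal/mol too low.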